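The bonds to be made and broken stand in the drawing `COC[C:7](COC)=[CH:9][CH2:3][N:1]=[N+:4]=[N-:8]>>COC[C:7](COC)([CH:9]=[CH2:3])[N:8]=[N+:4]=[N-:1]`: N8-C7 forms and N1-C3 breaks.

The step drawn here, read from left to right, is a [3,3]-sigmatropic shift of an allylic azide (Winstein rearrangement).

What is the reactant? It is an open chain in which C3, C9 and C7 make up the allyl unit. C3 is a methylene carbon and carries the azide through N1. C9 bears one hydrogen and has a double bond to C7. C7 bears no hydrogen and carries two methoxymethyl groups. The azide runs N1, N4, N8, with the formal positive charge on N4 and the formal negative charge on N8, its free end.

Which other bonds of the allyl unit change? C9-C7 drops to a single bond, and C3-C9 rises to a double bond.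

What is new in the product? C7 now has four single bonds, one of them to N8 of the azide and one to C9 of a vinyl group. C3 is the terminal methylene of that vinyl group. N1 is the free end of the azide and has the formal negative charge.

The two barriers told here count from the reactant at its lowest located minimum; in this class one molecule passes through the saddle point; all at B3LYP-D3(BJ)/def2-SVP in the gas phase, the geometries and harmonic frequencies too.

A barrier with zero-point energy is the electronic barrier plus the change in the energy that vibrations retain at absolute zero.

The electronic barrier of this step, 24.3 kcal/mol, becomes 22.9 kcal/mol with zero-point energy: the correction amounts to -1.4 kcal/mol.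

Counted over 71 of the class's steps, the correction has a median of -1.4 kcal/mol; the middle four fifths reach from -1.6 kcal/mol to -1.1 kcal/mol; the step told here lies inside that range.

An estimate for a further step of the class: its electronic barrier with 1.4 kcal/mol taken off, give or take 0.3 kcal/mol; at least four counted steps in five bear that out.

Applied here the rule yields 22.9 kcal/mol, the calculation 22.9 kcal/mol; that leaves 0.0 kcal/mol, which is inside the margin.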